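Notes to self on the ketene pair. The forecaster had the structures in front of it, along with the bonds that change and the question asked. It had no number from the calculation.

Start where it started, with the drawing: `CO[CH:2]=[C:8]=O.CCC(C)=[C:3]=[O:6]>>CC/C(C)=[C:3]1/[C@@H:2](OC)[C:8](=O)[O:6]1`.

The step drawn here, read from left to right, is a [2+2] cycloaddition of two ketenes to a 4-alkylidene beta-lactone (the diketene type).

Partner A is `CO[CH:2]=[C:8]=O`, which bears C2 and C8, and partner B is `CCC(C)=[C:3]=[O:6]`, which bears C3 and O6.

Reading the labels: C2 carries the methoxy group and one hydrogen and is doubly bonded to C8, and C8 is doubly bonded to its own oxygen. C3 is doubly bonded to O6 on one side and, on the other, to a carbon bearing a methyl and an ethyl group. Two bonds form, C2-C3 and C8-O6. C2-C8 drops to a single bond, and C3-O6 drops to a single bond. The product is drawn with a four-membered ring that holds one ring oxygen, a carbonyl group next to that oxygen, and an exocyclic double bond.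

From this the forecaster reasoned that the methoxy group would feed electron density into the ketene framework and enrich C2, a mistaken premise, since the methoxy group's π donation goes toward C8 and C2 owes its electron richness to the ketene oxygen. It reasoned that C2 would attack an electrophilic C3. The closure from O6 to C8 was thought to come second. On the height, the forecaster argued from the same mistaken premise that the methoxy group should lower the barrier by making C2 more nucleophilic. The two alkyl groups on partner B should dampen the electrophilicity of C3, and that effect should partly cancel the gain. It expected the cost of ordering two molecules into a cyclic transition structure to come on top. The forecaster inferred a figure for the climb from those three items.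

For the geometry, the forecaster expected C2-C3 to be fairly advanced at the saddle point. It expected C8-O6 to stay long, and it reasoned that this bond would form mostly after the saddle point. The forecaster pictured one bond well on its way and the other barely started, with both ketenes already bending toward the product. The forecaster concluded that the transition state would be central along the path.

Now the calculation. Energies come in here, and energies are given in free energy (low modes after Grimme, 1 atm) at ωB97M-V/def2-TZVP//B3LYP-D3(BJ)/def2-SVP in the gas phase, unless something else is named, and a barrier is counted from the complex of the two partners.

What do the two partners pay at the saddle point, and what do they get back? The 11.7 kcal/mol of electronic energy to distort partner A, the 14.0 kcal/mol of electronic energy to distort partner B and the electronic interaction energy of -12.9 kcal/mol between them add up to the barrier of 12.8 kcal/mol in electronic energy above the separated molecules at B3LYP-D3(BJ)/def2-SVP in the gas phase. The electronic distortion energy of partner A at B3LYP-D3(BJ)/def2-SVP in the gas phase, 11.7 kcal/mol, is smaller than that of partner B, 14.0 kcal/mol. On the frontier orbitals, the gap from the HOMO of partner B to the LUMO of partner A at B3LYP-D3(BJ)/def2-SVP, 4.3 eV, is smaller than the gap from the HOMO of partner A to the LUMO of partner B at B3LYP-D3(BJ)/def2-SVP, 5.4 eV. Charge next, and the bond orders are of Wiberg's kind, in the IAO basis and the charges are IAO charges, at B3LYP-D3(BJ)/def2-SVP. Here partner A has given up 0.23 e of charge at the transition state.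

How high is the climb itself? It comes out as a 22.0 kcal/mol barrier in free energy (low modes after Grimme, 1 atm) above the complex of the two partners at ωB97M-V/def2-TZVP//B3LYP-D3(BJ)/def2-SVP in the gas phase. The blind forecast of 24.0 kcal/mol for the barrier in free energy (low modes after Grimme, 1 atm) above the complex of the two partners at ωB97M-V/def2-TZVP//B3LYP-D3(BJ)/def2-SVP in the gas phase came out 2.0 kcal/mol too high, which counts as a hit. For the whole step the calculation has a reaction energy in free energy (low modes after Grimme, 1 atm) between the minima at the two ends of the path at ωB97M-V/def2-TZVP//B3LYP-D3(BJ)/def2-SVP in the gas phase that comes to -31.2 kcal/mol.

Geometry next, one forming bond at a time. For C2-C3 the optimised structures have a C2-C3 distance of 1.51 Å at the product end of the path and a C2-C3 distance of 2.04 Å at the transition state. The forecast of 2.05 Å for C2-C3 came out 0.01 Å too long, which counts as a hit.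

For C8-O6 the same two points have a C8-O6 distance of 1.38 Å at the product end of the path and a C8-O6 distance of 2.16 Å at the transition state. The forecast of 2.35 Å for C8-O6 came out 0.19 Å too long.

The saddle structure has a single imaginary frequency of 411i cm-1, and of the stretching of the two forming bonds in the imaginary mode, C2-C3 makes up 58%.

On to bond orders. The bond order of C2-C3 at the transition state, 0.37, is larger than that of C8-O6, 0.20. The two bonds drawn double in the partners show a bond order of 1.30 for C2-C8 at the transition state and a bond order of 1.56 for C3-O6. In terms of progress, C2-C3 stands at 37% of its change in bond order, and C8-O6 stands at 19% of its change in bond order. The two forming bonds have made 28% of their change in bond order on average. The blind forecast that the transition state would be central does not hold: the saddle point is early.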